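Two bonds have to be made in `FC(F)(F)/[CH:1]=[CH:9]/[CH:2]=[CH2:8].C/[CH:3]=[CH:6]/C=O>>C[C@@H:3]1[C@@H:1](C(F)(F)F)[CH:9]=[CH:2][CH2:8][C@H:6]1C=O`: C8-C6 and C1-C3. Around them the drawn double bonds rearrange. C9-C1 drops to a single bond, C8-C2 drops to a single bond and C6-C3 drops to a single bond, while C2-C9 rises to a double bond. C1 carries the trifluoromethyl group, C3 a methyl group and C6 the formyl group, and the six carbons C1, C9, C2, C8, C6 and C3 end up in one ring. As drawn, from left to right, this step is a Diels-Alder reaction. At the transition state the reacting atoms form a ring of six atoms; this transition state is endo, with the formyl group as reference group, and s-cis.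

How high does this saddle point lie above the two molecules? Which of the quantities that go by the name of barrier is meant, and does the height stay put when one kind of energy is exchanged for another? The setting, unless another is named: electronic energy, ωB97M-V/def2-TZVP//B3LYP-D3(BJ)/def2-SVP, the gas phase, with a barrier measured from the separated molecules. The saddle point carries a barrier of 20.8 kcal/mol above the separated molecules, in electronic energy at ωB97M-V/def2-TZVP//B3LYP-D3(BJ)/def2-SVP in the gas phase. With zero-point energy the step has a barrier of 22.7 kcal/mol above the separated molecules, in electronic energy with zero-point energy at ωB97M-V/def2-TZVP//B3LYP-D3(BJ)/def2-SVP in the gas phase.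

The enthalpy of activation is the heat taken up at constant pressure in going from the separated molecules to the saddle point. For this step the calculation arrives at a barrier of 21.8 kcal/mol above the separated molecules, in enthalpy at ωB97M-V/def2-TZVP//B3LYP-D3(BJ)/def2-SVP in the gas phase. Seen from the other level, at B3LYP-D3(BJ)/def2-SVP in the gas phase, enthalpy in place of electronic energy moves the barrier, counted from the separated molecules, by 1.0 kcal/mol: the two values count as about the same.

The harmonic treatment of free energy gives a barrier of 36.3 kcal/mol above the separated molecules, in free energy (harmonic, 1 atm) at ωB97M-V/def2-TZVP//B3LYP-D3(BJ)/def2-SVP in the gas phase. The treatment of the low modes is the next choice, and it gives a barrier of 37.0 kcal/mol above the separated molecules, in free energy (low modes after Grimme, 1 atm) at ωB97M-V/def2-TZVP//B3LYP-D3(BJ)/def2-SVP in the gas phase. With the standard state exchanged, the harmonic treatment gives a barrier of 34.4 kcal/mol above the separated molecules, in free energy (harmonic, 1 M) at ωB97M-V/def2-TZVP//B3LYP-D3(BJ)/def2-SVP in the gas phase, and the other treatment gives a barrier of 35.1 kcal/mol above the separated molecules, in free energy (low modes after Grimme, 1 M) at ωB97M-V/def2-TZVP//B3LYP-D3(BJ)/def2-SVP in the gas phase.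

Where does the step lead from the saddle point? The two minima at the ends of the path remain to be compared. The step has a -39.5 kcal/mol reaction energy between the minima at the two ends of the path, in electronic energy at ωB97M-V/def2-TZVP//B3LYP-D3(BJ)/def2-SVP in the gas phase. The path shows a -35.6 kcal/mol reaction energy between the minima at the two ends of the path, in electronic energy at B3LYP-D3(BJ)/def2-SVP in the gas phase.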